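Student: How do I tell, from the drawing alone, what it costs this molecule to give up a hydrogen molecule, and what the saddle point looks like?

Here is the problem. The reaction is `[H]/N=[CH:1]/[NH:5]C(N)(N)OC>>COC(N)(N)[N:5]=[C:1]=N.[H][H]`. How high is the barrier, and where between the two sides does the transition state stand? On the convention of the answer: what follows is electronic energy at B3LYP-D3/TZVP in the gas phase wherever nothing else is named, with each barrier counted from the reactant as the data set optimised it on its own. The energies are the RGD1 data set's own, at B3LYP-D3/TZVP; the set assigned the saddle point to this reaction with a trained classifier and reports no path followed from it at a DFT level; bond orders and charges are ours, at B3LYP-D3(BJ)/def2-SVP on the data set's geometries.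

Begin with the drawn structures. In the reactant `[H]/N=[CH:1]/[NH:5]C(N)(N)OC`, C1 carries H1 and is double-bonded to an imine nitrogen. Its other neighbour is N5, which carries H5 and a carbon bearing two amino groups and a methoxy group. On the product side stand `COC(N)(N)[N:5]=[C:1]=N` and `[H][H]`. Comparing the two sides gives the list of changes. C1-H1 breaks. N5-H5 breaks. H5-H1 forms. N5-C1 rises to a double bond, so that C1 has a double bond to nitrogen on each side in the product. The two hydrogens sit on neighbouring atoms, so the reacting atoms C1, H1, H5 and N5 make up a ring of four at the saddle point.

What would one say about the cost with no computer at hand? The forecaster reasoned that the two hydrogens would have to be pushed toward each other inside so small a ring. It reasoned that the orbitals making the new bond between the hydrogens would overlap poorly. The forecaster thought that the cumulated double bonds of the product would offer no strong stabilisation, so that the reaction energy would give no help. The substituents on N5 were expected to matter only slightly. From all this the forecaster concluded that the barrier would be a costly one. For the geometry, it pictured C1-H1 as clearly stretched, and it pictured the two hydrogens as close to the distance of the finished molecule.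

Now the energies. The calculation gives a barrier of 91.5 kcal/mol in electronic energy at B3LYP-D3/TZVP in the gas phase (above the reactant as the data set optimised it on its own). On the height: the blind forecast of 76.0 kcal/mol for the barrier in electronic energy at B3LYP-D3/TZVP in the gas phase (above the reactant as the data set optimised it on its own) was 15.5 kcal/mol too low. For the balance between the two sides the calculation gives a reaction energy of 28.6 kcal/mol in electronic energy at B3LYP-D3/TZVP in the gas phase (between the molecules of the two sides, each as the data set optimised it on its own). For the way back it gives a reverse barrier in electronic energy at B3LYP-D3/TZVP in the gas phase (above the separate products, each as the data set optimised it on its own) that comes to 62.9 kcal/mol.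

Next, the geometry of the four-membered ring. The saddle point of the calculation shows H5-H1 at 1.03 Å and C1-H1 at 1.56 Å and N5-H5 at 1.34 Å at the transition state. On the new bond between the hydrogens: the forecast of 1.02 Å for H5-H1 was 0.01 Å too short, which counts as a hit. On the bond from carbon to hydrogen: the forecast of 1.50 Å for C1-H1 was 0.06 Å too short, which counts as a hit.

The remaining question is how far each bond has changed at the saddle point. A word on the measures used: the charges are IAO charges and the bond orders are of Wiberg's kind, in the IAO basis, at B3LYP-D3(BJ)/def2-SVP on the data set's geometries. For the two breaking bonds, C1-H1 has made 62% of its change in bond order at the transition state, and N5-H5 has made 57% of its change in bond order. For the forming bond, H5-H1 has made 34% of its change in bond order. Across the three, on average the three forming and breaking bonds stand at 51% of their change in bond order. The calculation also gives N5-C1 with a bond order of 1.52. How are the two hydrogens polarised there? The calculation gives H1 with a charge of -0.15 e and H5 with a charge of 0.23 e. On the position of the saddle point: the transition state is central.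

In short: a barrier of 91.5 kcal/mol in electronic energy at B3LYP-D3/TZVP in the gas phase (above the reactant as the data set optimised it on its own); a central transition state.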